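`COC[N+:4]([B-:6](F)(F)[CH2:7][CH:3]=[CH2:8])=[CH2:9]`

I begin with the ring of six reacting atoms at the saddle point: N4, B6, C7, C3, C8 and C9. The reaction as drawn is `COC[N+:4]([B-:6](F)(F)[CH2:7][CH:3]=[CH2:8])=[CH2:9]>>COC[N:4]([B:6](F)F)[CH2:9][CH2:8][CH:3]=[CH2:7]`. I read the left side first. N4 carries the formal plus charge, a double bond to C9 and a single bond to B6. B6 carries the formal minus charge, two fluorines and the allyl group, attached through C7. C3 and C8 share the double bond of that group. Now the right side. C8-C9 forms and C7-B6 breaks. C3-C7 rises to a double bond. C8-C3 drops to a single bond, and N4-C9 drops to a single bond too. As drawn, from left to right, this step is a transfer of the allyl group from boron to the imine carbon within the adduct of an allylborane with an imine, over a ring of six, giving an aminoborane.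

I fix the structures next. The saddle point and the minima on both sides were optimised at B3LYP-D3(BJ)/def2-SVP, and the saddle point is a boat. Every other level is a single point on those structures. How high is the barrier at each level? How much does the reaction energy differ from level to level? And which way, and how far, does each barrier shift against the level of the structures?

I need an energy now. The setting, unless another is named: electronic energy, B3LYP-D3(BJ)/def2-SVP, the gas phase, with a barrier measured from the reactant at its lowest located minimum. The step starts from an 11.2 kcal/mol barrier at B3LYP-D3(BJ)/def2-SVP in the gas phase, in electronic energy, above the reactant at its lowest located minimum. I keep the structures and change the level, which brings a 14.4 kcal/mol barrier at M06-2X/6-311+G(d,p)//B3LYP-D3(BJ)/def2-SVP in the gas phase, in electronic energy, above the reactant at its lowest located minimum. With another basis set I find a 14.4 kcal/mol barrier at M06-2X/def2-TZVP//B3LYP-D3(BJ)/def2-SVP in the gas phase, in electronic energy, above the reactant at its lowest located minimum. Now another functional, and there stands a 9.8 kcal/mol barrier at PBE0-D3(BJ)/def2-SVP//B3LYP-D3(BJ)/def2-SVP in the gas phase, in electronic energy, above the reactant at its lowest located minimum. Its second basis set yields a 10.3 kcal/mol barrier at PBE0-D3(BJ)/def2-TZVP//B3LYP-D3(BJ)/def2-SVP in the gas phase, in electronic energy, above the reactant at its lowest located minimum. The last level carries a 15.4 kcal/mol barrier at ωB97X-D/6-311+G(d,p)//B3LYP-D3(BJ)/def2-SVP in the gas phase, in electronic energy, above the reactant at its lowest located minimum.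

Now the far end of the step, the product `C=CCCN(COC)B(F)F`. I start again from the level of the structures, with a -26.2 kcal/mol reaction energy at B3LYP-D3(BJ)/def2-SVP in the gas phase, in electronic energy, between the reactant and the product, each at its lowest located minimum. Next comes a -25.9 kcal/mol reaction energy at M06-2X/6-311+G(d,p)//B3LYP-D3(BJ)/def2-SVP in the gas phase, in electronic energy, between the reactant and the product, each at its lowest located minimum. I write down a -27.1 kcal/mol reaction energy at M06-2X/def2-TZVP//B3LYP-D3(BJ)/def2-SVP in the gas phase, in electronic energy, between the reactant and the product, each at its lowest located minimum after it. The following entry is a -27.7 kcal/mol reaction energy at PBE0-D3(BJ)/def2-SVP//B3LYP-D3(BJ)/def2-SVP in the gas phase, in electronic energy, between the reactant and the product, each at its lowest located minimum. Then I have a -28.1 kcal/mol reaction energy at PBE0-D3(BJ)/def2-TZVP//B3LYP-D3(BJ)/def2-SVP in the gas phase, in electronic energy, between the reactant and the product, each at its lowest located minimum. The list closes with a -27.0 kcal/mol reaction energy at ωB97X-D/6-311+G(d,p)//B3LYP-D3(BJ)/def2-SVP in the gas phase, in electronic energy, between the reactant and the product, each at its lowest located minimum.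

Back to the barrier, level by level, in the same order. Going from B3LYP-D3(BJ)/def2-SVP to M06-2X/6-311+G(d,p)//B3LYP-D3(BJ)/def2-SVP, in electronic energy in the gas phase, raises the barrier, counted from the reactant at its lowest located minimum, by 3.2 kcal/mol. I commit to the next one: going from B3LYP-D3(BJ)/def2-SVP to M06-2X/def2-TZVP//B3LYP-D3(BJ)/def2-SVP, in electronic energy in the gas phase, raises the barrier, counted from the reactant at its lowest located minimum, by 3.2 kcal/mol. On to the third. Going from B3LYP-D3(BJ)/def2-SVP to PBE0-D3(BJ)/def2-SVP//B3LYP-D3(BJ)/def2-SVP, in electronic energy in the gas phase, lowers the barrier, counted from the reactant at its lowest located minimum, by 1.4 kcal/mol. Then the fourth. Going from B3LYP-D3(BJ)/def2-SVP to PBE0-D3(BJ)/def2-TZVP//B3LYP-D3(BJ)/def2-SVP, in electronic energy in the gas phase, moves the barrier, counted from the reactant at its lowest located minimum, by 0.9 kcal/mol: the two values count as about the same. One remains. Going from B3LYP-D3(BJ)/def2-SVP to ωB97X-D/6-311+G(d,p)//B3LYP-D3(BJ)/def2-SVP, in electronic energy in the gas phase, raises the barrier, counted from the reactant at its lowest located minimum, by 4.2 kcal/mol.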